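`C[B:7](C)[O:2][CH:5]=[CH2:8].COC(OC)[CH:9]=[O:6]>>COC(OC)[C@H:9]([CH2:8][CH:5]=[O:2])[O:6][B:7](C)C`

`C[B:7](C)[O:2][CH:5]=[CH2:8].Fc1cc(F)cc([CH:9]=[O:6])c1>>C[B:7](C)[O:6][C@H:9](c1cc(F)cc(F)c1)[CH2:8][CH:5]=[O:2]`

One class holds both reactions shown: taken from left to right as drawn, either one is an aldol addition of a boron enolate to an aldehyde over a ring of six in which boron passes from the enolate's oxygen to the aldehyde's.

Both the dimethoxymethyl member and the 3,5-difluorophenyl member start from one and the same boron enolate, `[CH2:8]=[CH:5][O:2][B:7](C)C`: B7 carries two methyl groups and is bound to O2, and O2 is bound to C5, which is double-bonded to the terminal carbon C8. Beside it on the left-hand side stands an aldehyde, with C9 as its carbonyl carbon and O6 as its carbonyl oxygen: `COC([CH:9]=[O:6])OC` in the dimethoxymethyl member, `[O:6]=[CH:9]c1cc(F)cc(F)c1` in the 3,5-difluorophenyl member. The right-hand side is a single molecule, `COC(OC)[C@H:9]([CH2:8][CH:5]=[O:2])[O:6][B:7](C)C` for the dimethoxymethyl member and `C[B:7](C)[O:6][C@@H:9]([CH2:8][CH:5]=[O:2])c1cc(F)cc(F)c1` for the 3,5-difluorophenyl member. Two new bonds stand there that the left-hand side lacks: C8-C9, between the enolate's terminal carbon and the aldehyde carbon, and B7-O6, between boron and the aldehyde oxygen. The O2-B7 bond is lost. C5-O2 rises to a double bond, which makes C5 a new aldehyde carbon. C8-C5 drops to a single bond, and O6-C9 drops to a single bond. The one group that is changed is the group on C9, dimethoxymethyl in one member and 3,5-difluorophenyl in the other. On both sides it sits directly on C9, an atom whose bonds change. The two methoxy groups stand one carbon further off, and the two fluorines further off still, on the ring.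

Reaction energies are ranked with their signs, the more negative being the lower, and not ranked at 1.0 kcal/mol or less apart; a reaction energy is, for both members, the difference between the separate, relaxed molecules of the two sides, left-hand side subtracted from right-hand side; what is compared throughout is the electronic reaction energy at B3LYP-D3(BJ)/def2-SVP; in the solvent model no structure is relaxed again: reactants and products stand as optimised in the gas phase.

The dimethoxymethyl member's reaction energy in the gas phase amounts to -33.8 kcal/mol, the 3,5-difluorophenyl member's to -25.3 kcal/mol; the two differ by 8.5 kcal/mol, with the dimethoxymethyl member the lower.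

In a conductor-like polarizable continuum model of acetonitrile the dimethoxymethyl member shows a reaction energy of -33.1 kcal/mol, the 3,5-difluorophenyl member one of -24.5 kcal/mol: a difference of 8.6 kcal/mol, and the dimethoxymethyl member lies lower.

Run the 3,5-difluorophenyl member's reaction forwards and the dimethoxymethyl member's backwards, on paper: the energy of that exchange is the 3,5-difluorophenyl member's reaction energy less the dimethoxymethyl member's.

On going from the gas phase to the conductor-like model of acetonitrile the reaction energy of the dimethoxymethyl member shifts by +0.7 kcal/mol, the one of the 3,5-difluorophenyl member by +0.8 kcal/mol: the difference goes from +8.5 kcal/mol to +8.6 kcal/mol, a change of 0.1 kcal/mol.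

The count for this class covers 43 pairs built from 38 reactions: this change of medium shifts a reaction energy by 0.8 kcal/mol and the difference within a pair by 0.5 kcal/mol, median sizes; in eight pairs out of ten the difference changes by at most 1.0 kcal/mol; for the 29 pairs that can be ranked in the gas phase, the ranking in the conductor-like model of acetonitrile is the same in 27, reversed in none and too close to call in 2; the pairs counted for the class include this pair.

In the case of one more pair from this class, no correction is applied: the difference in the gas phase is taken over in the conductor-like model of acetonitrile, and eight times out of ten that misses by 1.0 kcal/mol or less; in 27 of the 29 ranked pairs the lower member stays the same; single reaction energies are shifted more, but less than twice as much: 0.8 kcal/mol against 0.5 kcal/mol in the median; what is measured is the change of medium, not the error of the continuum model.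

For this pair the rule is off by 0.1 kcal/mol, a miss within the 1.0 kcal/mol that covers eight pairs in ten; in the gas phase as in the conductor-like model of acetonitrile, the lower reaction energy belongs to the dimethoxymethyl member.

How often such an estimate holds was counted on some computed cases of the class; for further cases it may hold less often.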